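Bonds to make and break, by label, reading `C[C:6](=[CH2:7])[CH-:4][N+:5](c1ccc(F)cc1)=[CH2:9]>>C[C:6]1=[CH:4][N:5](c2ccc(F)cc2)[CH2:9][CH2:7]1` from left to right: C9-C7 forms, N5-C9 drops to a single bond, C6-C7 drops to a single bond, and C4-C6 rises to a double bond. The step drawn here, read from left to right, is a 1,5-electrocyclisation of a C-vinyl azomethine ylide. Left side: an open chain, neutral overall, carrying two formal charges on adjacent atoms, minus on C4 and plus on N5. The atoms that become bonded are the two termini of this chain, C7 and C9, both methylene ends with two hydrogens each, and each double-bonded inward, C9 to N5 and C7 to C6. C4, in the middle of the chain, has one hydrogen. N5 carries a para-fluorophenyl ring, and C6 carries a methyl group. Right side: one neutral molecule with no formal charges, built on a five-membered ring of N5 and four carbons, running N5, C9, C7, C6, C4 and back to N5. C7 and C9 are now ring methylene groups. C4, the carbon that held the minus charge, is now an alkene carbon attached to N5. The product is a cyclic enamine with the aryl group on its nitrogen. The two sides are isomers. Everything here is at B3LYP-D3(BJ)/def2-SVP in the gas phase, the geometries and harmonic frequencies too; each reaction energy is the difference between the reactant and the product, each at its lowest located minimum: what the product side has, less what the reactant side has; in this class one molecule becomes another. This step has an electronic reaction energy of -44.8 kcal/mol; with zero-point energy it stands at -42.8 kcal/mol: a correction of +2.0 kcal/mol. Zero-point energy is what vibrations hold even at absolute zero; no molecule is gained or lost here, so the correction reflects stiffer or softer vibrations, not more or fewer of them. Across all classes, over 14,077 computed steps in which one molecule becomes another (none larger than 26 non-hydrogen atoms), the corrections have their median at 0.0 kcal/mol; -0.9 kcal/mol to +1.8 kcal/mol holds four in five; so a step of no known class is estimated by its electronic reaction energy unchanged, with 1.8 kcal/mol as the margin. Set apart as this class, 124 counted steps show a median correction of +2.1 kcal/mol, with +1.8 kcal/mol to +2.5 kcal/mol for four in five; the step told here stands inside that range. The finer rule puts the reaction energy with zero-point energy of a further step of the class at its electronic reaction energy plus 2.1 kcal/mol, margin 0.4 kcal/mol, as far as that range reaches from the median; a margin here is on the correction alone, not on the reaction energy's own accuracy. Worked on this step, the rule by the count of molecules keeps -44.8 kcal/mol; computed: -42.8 kcal/mol; 2.0 kcal/mol apart, outside the count's margin of 1.8 kcal/mol. The class's rule, worked likewise: -44.8 kcal/mol plus 2.1 kcal/mol gives -42.7 kcal/mol, 0.1 kcal/mol from the computed -42.8 kcal/mol, inside the class's margin of 0.4 kcal/mol; on this step the class's rule is the closer of the two.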